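As drawn, the step reads `FC(F)(F)[C:4](=[CH2:3])[N-:9][N+:1]#[C:7]C1CCC1>>FC(F)(F)[C:4]1=[N:9][N:1]=[C:7](C2CCC2)[CH2:3]1`. C3 is a methylene end, doubly bonded to C4, and C4 carries the trifluoromethyl group. C7, at the other end of the chain, carries a cyclobutane ring and is triply bonded to N1. Between C4 and N1 stands N9, with the formal negative charge, while N1 has the formal positive charge. The step drawn here, read from left to right, is a 1,5-electrocyclisation of an N-vinyl nitrile imine.

What has to change? The two chain ends must meet: one new bond, C7-C3, forms, and no bond breaks. The product holds a five-membered ring. C4-C3 drops to a single bond, N9-C4 rises to a double bond, and C7-N1 goes from triple to double. None of this drawing says how these changes are spaced along the path. By bond order is meant the Wiberg bond order in the IAO basis, by charge the IAO charge, at B3LYP-D3(BJ)/def2-SVP.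

How close are C7 and C3 at the saddle point? This structure, with a single imaginary frequency of 454i cm-1, has a C7-C3 distance of 2.36 Å at the transition state. Beside it stands a C7-C3 distance of 1.51 Å at the product end of the path. How far has the new bond come in terms of bond order? C7-C3 has made 28% of its change in bond order at the transition state, with C7-C3 with a bond order of 0.34.

And the bonds that the drawing changes around it? At this point the calculation has N9-C4 with a bond order of 1.35, C4-C3 with a bond order of 1.52 and C7-N1 with a bond order of 2.05. What of the bond between the two nitrogens, drawn single on both sides? The saddle point has N9-N1 with a bond order of 1.32. This is an early transition state. Along the path the bonds change in one stage.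

Do the two closing carbons carry charges that alter on the way? The calculation assigns C7 with a charge of 0.04 e at the reactant end of the path and C7 with a charge of 0.09 e at the transition state. For the other end it has C3 with a charge of -0.36 e at the reactant end of the path and C3 with a charge of -0.37 e at the transition state.

How high is the climb to this saddle point? The level is ωB97X-D/def2-TZVP//B3LYP-D3(BJ)/def2-SVP in the gas phase, the energies are given in electronic energy and a barrier is counted from the reactant at its lowest located minimum, unless something else is named. Does the answer hang on one functional? On the geometries optimised at B3LYP-D3(BJ)/def2-SVP, the saddle point's and those of the minima on both sides, the barrier in electronic energy above the reactant at its lowest located minimum in the gas phase comes to 20.2 kcal/mol at B3LYP-D3(BJ)/def2-SVP, 19.0 kcal/mol at B3LYP/6-31G(d), 19.7 kcal/mol at M06-2X/def2-TZVP, 17.0 kcal/mol at PBE0-D3(BJ)/def2-TZVP and 17.3 kcal/mol at ωB97X-D/def2-TZVP. Does a surrounding continuum alter the height? Going from the gas phase to the SMD (solvation model based on density) continuum model of acetonitrile at B3LYP-D3(BJ)/def2-SVP, in electronic energy, lowers the barrier, counted from the reactant at its lowest located minimum, by 2.1 kcal/mol.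

Where does the step end? The ring closure ends with a reaction energy of -44.8 kcal/mol at ωB97X-D/def2-TZVP//B3LYP-D3(BJ)/def2-SVP in the gas phase, in electronic energy, between the reactant and the product, each at its lowest located minimum.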